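A: The bonds to settle in `N#Cc1ccc([Se@@:7]([CH2:3][CH3:9])=[O:5])cc1>>[CH2:9]=[CH2:3].N#Cc1ccc([Se:7][OH:5])cc1` are these: H9-O5 forms, H9-C9 breaks and C3-Se7 breaks. C9-C3 rises to a double bond, and Se7-O5 drops to a single bond. The two carbons leave as `[CH2:9]=[CH2:3]`, while O5 stays on Se7 and ends up carrying H9, which gives `N#Cc1ccc([Se]O)cc1`.

B: Which step is this, by name?

A: The step drawn here, read from left to right, is a selenoxide syn elimination.

B: Where do the structures come from?

A: The saddle point and the minima on both sides were optimised at B3LYP-D3(BJ)/def2-SVP. Every other level is a single point on those structures.

B: Then three things are open. How high is the barrier at each level? What reaction energy does each level give? How far does each barrier stand from the one at the geometry's own level?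

A: Start with the barriers. For the energies here, the setting, unless another is named: electronic energy, B3LYP-D3(BJ)/def2-SVP, the gas phase, with a barrier measured from the reactant at its lowest located minimum. The calculation gives a barrier of 18.5 kcal/mol above the reactant at its lowest located minimum, in electronic energy at B3LYP-D3(BJ)/def2-SVP in the gas phase.

B: And with the same functional on another basis set?

A: That single point yields a barrier of 21.2 kcal/mol above the reactant at its lowest located minimum, in electronic energy at B3LYP-D3(BJ)/def2-TZVP//B3LYP-D3(BJ)/def2-SVP in the gas phase.

B: A second functional, on the basis set of the geometry's own level?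

A: There the calculation has a barrier of 20.4 kcal/mol above the reactant at its lowest located minimum, in electronic energy at PBE0-D3(BJ)/def2-SVP//B3LYP-D3(BJ)/def2-SVP in the gas phase.

B: A third functional on that basis set?

A: This single point comes with a barrier of 24.2 kcal/mol above the reactant at its lowest located minimum, in electronic energy at ωB97X-D/def2-SVP//B3LYP-D3(BJ)/def2-SVP in the gas phase.

B: And the last level, which differs from the geometry's own in functional and basis set both?

A: It delivers a barrier of 25.4 kcal/mol above the reactant at its lowest located minimum, in electronic energy at M06-2X/def2-TZVP//B3LYP-D3(BJ)/def2-SVP in the gas phase.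

B: Now the two sides as separate molecules. What does the step come to there, in the same order of levels?

A: The step carries a 4.7 kcal/mol reaction energy between the separate, relaxed molecules of the two sides, in electronic energy at B3LYP-D3(BJ)/def2-SVP in the gas phase. With the other basis set it carries a 5.2 kcal/mol reaction energy between the separate, relaxed molecules of the two sides, in electronic energy at B3LYP-D3(BJ)/def2-TZVP//B3LYP-D3(BJ)/def2-SVP in the gas phase. The second functional brings an 8.8 kcal/mol reaction energy between the separate, relaxed molecules of the two sides, in electronic energy at PBE0-D3(BJ)/def2-SVP//B3LYP-D3(BJ)/def2-SVP in the gas phase. The third brings a 5.1 kcal/mol reaction energy between the separate, relaxed molecules of the two sides, in electronic energy at ωB97X-D/def2-SVP//B3LYP-D3(BJ)/def2-SVP in the gas phase. The last single point brings a 3.8 kcal/mol reaction energy between the separate, relaxed molecules of the two sides, in electronic energy at M06-2X/def2-TZVP//B3LYP-D3(BJ)/def2-SVP in the gas phase.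

B: Back to the barrier. How far does each level stand from the geometry's own, taking them in that order again?

A: For the change of basis set, going from B3LYP-D3(BJ)/def2-SVP to B3LYP-D3(BJ)/def2-TZVP//B3LYP-D3(BJ)/def2-SVP, in electronic energy in the gas phase, raises the barrier, counted from the reactant at its lowest located minimum, by 2.7 kcal/mol.

B: The second functional?

A: Here, going from B3LYP-D3(BJ)/def2-SVP to PBE0-D3(BJ)/def2-SVP//B3LYP-D3(BJ)/def2-SVP, in electronic energy in the gas phase, raises the barrier, counted from the reactant at its lowest located minimum, by 1.9 kcal/mol.

B: The third?

A: In that case, going from B3LYP-D3(BJ)/def2-SVP to ωB97X-D/def2-SVP//B3LYP-D3(BJ)/def2-SVP, in electronic energy in the gas phase, raises the barrier, counted from the reactant at its lowest located minimum, by 5.7 kcal/mol.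

B: And the last?

A: Finally, going from B3LYP-D3(BJ)/def2-SVP to M06-2X/def2-TZVP//B3LYP-D3(BJ)/def2-SVP, in electronic energy in the gas phase, raises the barrier, counted from the reactant at its lowest located minimum, by 6.9 kcal/mol.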